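Question: for the rearrangement `N[c:5]1[cH:3]o[nH:8][c:9]1=[O:6]>>N[C:5]([C@H:3]1O[NH:8]1)=[C:9]=[O:6]`, what does a reader of the bare structures foresee for the barrier and the saddle point, and what does the calculation give?

The forecaster thought at once of a ring contraction in which nitrogen shifts from one carbon to another. The drawn structures show the frame. In `N[c:5]1[cH:3]o[nH:8][c:9]1=[O:6]` a five-membered ring holds N8 between the ring oxygen and the carbonyl carbon C9, while C3 stands between that same oxygen and the amino-bearing C5. In `N[C:5]([C@H:3]1O[NH:8]1)=[C:9]=[O:6]` the bond N8-C9 breaks and the bond N8-C3 forms, so N8, C3 and the ring oxygen make a three-membered ring. C9 and its oxygen O6 are left as the end of a cumulated chain on C5.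

The forecaster reasoned that the cost would be very high. It reasoned that the reactant should be a delocalised ring whose nitrogen shares its lone pair with the carbonyl group, and that cutting nitrogen away from the carbonyl carbon should destroy that sharing. The product was thought to be a high-energy arrangement, a small ring with two heteroatoms joined to an open cumulene. The forecaster argued that the amino group could push some electron density toward the growing cumulene, and that the ring oxygen could keep the nitrogen close to its new partner. Neither help was expected to offset the losses. The forecaster concluded that the step should be strongly uphill, and that the saddle point should therefore look like the product. The old bond to nitrogen was expected to be largely gone there, and the new one was expected to be mostly made.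

Now to the optimised saddle point, where the reacting atoms form a ring of four atoms. Its new contact appears as N8-C3 at 1.89 Å at the transition state, against N8-C3 at 1.43 Å at the product end of the path. On this distance, the blind forecast of 1.75 Å for N8-C3 at the transition state came out 0.14 Å too short, which counts as a hit. The departing contact stands as N8-C9 at 2.45 Å, having started as N8-C9 at 1.39 Å at the reactant end of the path. The blind forecast of 2.05 Å for N8-C9 at the transition state came out 0.40 Å too short.

How far has each bond come? A convention is needed for that: by bond order is meant the Wiberg bond order in the IAO basis, by charge the IAO charge, at B3LYP-D3(BJ)/def2-SVP. By this count N8-C9 has made 86% of its change in bond order at the transition state, whereas N8-C3 has made 50% of its change in bond order. The calculation adds that on average the two forming and breaking bonds stand at 68% of their change in bond order. As to where the saddle point lies on the way, the blind forecast that the transition state would be late holds: this is a late transition state.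

The charges can be followed on the migrating nitrogen. The analysis assigns a charge of -0.16 e on N8 at the reactant end of the path and a charge of -0.38 e on N8 at the transition state.

What remains is the energy, and here the convention reads: what follows is electronic energy at ωB97M-V/def2-TZVP on geometries from B3LYP-D3(BJ)/def2-SVP in the gas phase wherever nothing else is named, with each barrier counted from the minimum at the reactant end of the path. The two end points are separated by a reaction energy in electronic energy between the minima at the two ends of the path at ωB97M-V/def2-TZVP//B3LYP-D3(BJ)/def2-SVP in the gas phase that comes to 48.4 kcal/mol. For the climb to the saddle point the computed result is a barrier in electronic energy above the minimum at the reactant end of the path at ωB97M-V/def2-TZVP//B3LYP-D3(BJ)/def2-SVP in the gas phase that comes to 88.3 kcal/mol. Set against that figure, the blind forecast of 65.0 kcal/mol for the barrier in electronic energy above the minimum at the reactant end of the path at ωB97M-V/def2-TZVP//B3LYP-D3(BJ)/def2-SVP in the gas phase came out 23.3 kcal/mol too low.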